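Diazomethane meets this methoxy nitro alkene: which bonds change, and how high is the barrier?

Let us begin with the ring of five reacting atoms at the transition state, and take those atoms from the reaction as drawn: `[CH2:3]=[N+:9]=[N-:7].CO/[CH:8]=[CH:1]/[N+](=O)[O-]>>CO[C@@H:8]1[N:7]=[N:9][CH2:3][C@H:1]1[N+](=O)[O-]`. Three of them come from `[CH2:3]=[N+:9]=[N-:7]`: the methylene carbon C3, the central nitrogen N9, which carries the formal plus charge, and the end nitrogen N7, which carries the formal minus charge. The other two come from `CO/[CH:8]=[CH:1]/[N+](=O)[O-]`: C8, which bears the methoxy group, and C1, which bears the nitro group. These two carbons are joined by a double bond.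

Now go round the ring. C3 has no bond to C1 on the left of the arrow, and on the right C3-C1 is a new bond. N7 has no bond to C8 on the left, and on the right N7-C8 is a new bond as well. Two bonds form in this step, and they close the ring.

Next, look at the bonds already there. C3 is tied to N9 by a double bond, and C3-N9 drops to a single bond. C1-C8 drops to a single bond as well. N9-N7 is drawn double on both sides of the arrow. No drawn bond breaks: C3 stays joined to N9, N9 to N7, and C1 to C8. N9 and N7 carry no formal charge in the product as drawn. The product `CO[C@@H:8]1[N:7]=[N:9][CH2:3][C@H:1]1[N+](=O)[O-]` has a five-membered ring, running C8, N7, N9, C3, C1 and back to C8, and it has a defined stereocentre at C8 and at C1.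

Each number in a solvent rests on single points at the gas-phase geometries, in electronic energy at B3LYP-D3(BJ)/def2-SVP, and is set against the gas phase; the barrier is counted from the complex of the two partners; up to 0.5 kcal/mol counts as about the same. For this step the calculation finds a barrier of 19.4 kcal/mol in the gas phase. With the conductor-like model, acetonitrile lowers the barrier by 0.9 kcal/mol; toluene lowers it by 0.5 kcal/mol: the second counts as about the same as in the gas phase. The methoxy group on C8 and the nitro group on C1 lie outside the ring of reacting atoms. With SMD, acetonitrile lowers the barrier by 1.3 kcal/mol; toluene lowers it by 0.7 kcal/mol. The conductor-like model and SMD lie within 0.5 kcal/mol of each other in the barrier, for each solvent. The charges are IAO charges. The labelled atoms are C3, N9 and N7 of `[CH2:3]=[N+:9]=[N-:7]` with C8 and C1 of `CO/[CH:8]=[CH:1]/[N+](=O)[O-]`; at them C3-C1 and N7-C8 form, C3-N9 and C1-C8 drop to a single bond, and N9-N7 is drawn double on both sides. The labelled atoms bear 0.42 e less charge, whatever its sign, at the transition state than at the reactant end of the path. In every 100 steps computed alike whose labelled atoms bear over 0.10 e less charge, signs aside, at the transition state, acetonitrile in the conductor-like model lowers the barrier in 31, raises it in 31 and leaves it about the same in 38: this step belongs to the 31 with the lower barrier; in SMD acetonitrile lowers this step's barrier.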